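The bonds at issue are read off `CCOC(=O)[C:8]#[CH:9].C[S:1][OH:4]>>CCOC(=O)/[CH:8]=[CH:9]/[S@@:1](C)=[O:4]`: C8-H4 and C9-S1 form, while O4-H4 breaks. The step drawn here, read from left to right, is a syn addition of a sulfenic acid to an alkyne over five centres, giving the vinyl sulfoxide. In the drawn alkyne, C8 carries the ester group, C9 carries its own hydrogen, and a triple bond joins the two carbons. In the other reactant, S1 carries a methyl group and O4, and O4 carries H4. Across the step, H4 leaves O4 for C8 and S1 attaches to C9. The link between C8 and C9 is drawn double in the product, and S1 keeps its methyl group and stays joined to O4 by a bond drawn double.

How high is the barrier to this step at the level of the geometry? What do other levels give on the same structures, and how far does each number stand from the first?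

The saddle point and the minima on both sides were optimised at B3LYP-D3(BJ)/def2-SVP, and every other level named below is a single point on those geometries. Here the level is B3LYP-D3(BJ)/def2-SVP in the gas phase, energies are told in electronic energy and a barrier is measured from the separated molecules, save where something else is named. The calculation gives the step a 3.4 kcal/mol barrier at B3LYP-D3(BJ)/def2-SVP in the gas phase, in electronic energy, above the separated molecules. A change of basis set on these structures gives a 4.1 kcal/mol barrier at B3LYP-D3(BJ)/6-31G(d)//B3LYP-D3(BJ)/def2-SVP in the gas phase, in electronic energy, above the separated molecules. Next comes a level with another functional and the basis set of the geometry's own level. The same saddle point there carries a 0.1 kcal/mol barrier at PBE0-D3(BJ)/def2-SVP//B3LYP-D3(BJ)/def2-SVP in the gas phase, in electronic energy, above the separated molecules and a 9.4 kcal/mol barrier at PBE0-D3(BJ)/def2-SVP//B3LYP-D3(BJ)/def2-SVP in the gas phase, in electronic energy, above the complex of the two partners. The depth of the complex is no sharp number here: in a double-zeta basis close partners borrow each other's basis functions, and that lowers both the complex and the transition state by a few kcal/mol against the separated molecules. One further level remains. Its single points give the step a 7.4 kcal/mol barrier at ωB97X-D/def2-SVP//B3LYP-D3(BJ)/def2-SVP in the gas phase, in electronic energy, above the separated molecules.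

Now the reaction energies. The geometry's own level gives the step a -31.8 kcal/mol reaction energy at B3LYP-D3(BJ)/def2-SVP in the gas phase, in electronic energy, between the separate, relaxed molecules of the two sides. The change of basis set gives a -37.0 kcal/mol reaction energy at B3LYP-D3(BJ)/6-31G(d)//B3LYP-D3(BJ)/def2-SVP in the gas phase, in electronic energy, between the separate, relaxed molecules of the two sides. The remaining two levels give a -36.6 kcal/mol reaction energy at PBE0-D3(BJ)/def2-SVP//B3LYP-D3(BJ)/def2-SVP in the gas phase, in electronic energy, between the separate, relaxed molecules of the two sides and a -31.0 kcal/mol reaction energy at ωB97X-D/def2-SVP//B3LYP-D3(BJ)/def2-SVP in the gas phase, in electronic energy, between the separate, relaxed molecules of the two sides.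

The barriers can now be set against the geometry's own level, one level at a time. For the change of basis set, going from B3LYP-D3(BJ)/def2-SVP to B3LYP-D3(BJ)/6-31G(d)//B3LYP-D3(BJ)/def2-SVP, in electronic energy in the gas phase, moves the barrier, counted from the separated molecules, by 0.7 kcal/mol: the two values count as about the same. For the next level in the same order, going from B3LYP-D3(BJ)/def2-SVP to PBE0-D3(BJ)/def2-SVP//B3LYP-D3(BJ)/def2-SVP, in electronic energy in the gas phase, lowers the barrier, counted from the separated molecules, by 3.3 kcal/mol. For the last one, going from B3LYP-D3(BJ)/def2-SVP to ωB97X-D/def2-SVP//B3LYP-D3(BJ)/def2-SVP, in electronic energy in the gas phase, raises the barrier, counted from the separated molecules, by 4.0 kcal/mol.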